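Which number should I quote as the barrier of this step, when one saddle point can carry several?

Let us begin with the drawing: `O=[C:4]=[CH:5]F.CC(C)[CH:6]=[C:8]=O>>CC(C)[C@H:6]1[C:4](=O)[C@@H:5](F)[C:8]1=O`. C5 carries a fluorine and a hydrogen, and C4 next to it carries the oxygen of its ketene. C6 carries an isopropyl group and a hydrogen, and C8 next to it carries the other oxygen. Two bonds form, C5-C8 and C4-C6. C5-C4 drops to a single bond, and C6-C8 drops to a single bond too. The product ring has four carbon atoms.

As drawn, from left to right, this step is a [2+2] cycloaddition of two ketenes to a cyclobutane-1,3-dione.

What could someone expect from the structures alone? The forecaster reasoned that the fluorine on C5 would withdraw electrons and leave C4 an eager electrophile. It expected the isopropyl group on C6 to push electron density onto that carbon and make it a willing nucleophile toward C4. That matching should lower the barrier relative to two identical ketenes. The forecaster argued that both groups would also get in the way at the forming ring. For the overall energy, the forecaster reasoned that two new sigma bonds and two ordinary ketone carbonyls should more than repay the two lost cumulene pi bonds and the small ring.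

Now we need a common footing for the numbers. Here it is: the level is ωB97M-V/def2-TZVP//B3LYP-D3(BJ)/def2-SVP in the gas phase and the energies are given in electronic energy, unless something else is named; a barrier is counted from the separated molecules. On that footing, the calculation finds a barrier of 3.7 kcal/mol in electronic energy above the separated molecules at ωB97M-V/def2-TZVP//B3LYP-D3(BJ)/def2-SVP in the gas phase. The blind forecast of 27.0 kcal/mol for the barrier in electronic energy above the separated molecules at ωB97M-V/def2-TZVP//B3LYP-D3(BJ)/def2-SVP in the gas phase came out 23.3 kcal/mol too high.

From here on, keep one picture in mind: the saddle point stays the same, and only the kind of energy we ask for moves. Zero-point energy is the vibrational energy that a molecule retains even in its lowest state. With that term included, the step shows a barrier of 5.1 kcal/mol in electronic energy with zero-point energy above the separated molecules at ωB97M-V/def2-TZVP//B3LYP-D3(BJ)/def2-SVP in the gas phase. Enthalpy comes next, with a barrier of 4.5 kcal/mol in enthalpy above the separated molecules at ωB97M-V/def2-TZVP//B3LYP-D3(BJ)/def2-SVP in the gas phase. For free energy, the step arrives at a barrier of 17.4 kcal/mol in free energy (harmonic, 1 atm) above the separated molecules at ωB97M-V/def2-TZVP//B3LYP-D3(BJ)/def2-SVP in the gas phase. The treatment of the low modes brings a barrier of 17.9 kcal/mol in free energy (low modes after Grimme, 1 atm) above the separated molecules at ωB97M-V/def2-TZVP//B3LYP-D3(BJ)/def2-SVP in the gas phase. A change of standard state brings a barrier of 15.6 kcal/mol in free energy (harmonic, 1 M) above the separated molecules at ωB97M-V/def2-TZVP//B3LYP-D3(BJ)/def2-SVP in the gas phase. With both of those choices made, the step stands at a barrier of 16.0 kcal/mol in free energy (low modes after Grimme, 1 M) above the separated molecules at ωB97M-V/def2-TZVP//B3LYP-D3(BJ)/def2-SVP in the gas phase.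

Now let us follow the step to where it leads. The path ends with a -34.8 kcal/mol reaction energy in electronic energy between the minima at the two ends of the path at ωB97M-V/def2-TZVP//B3LYP-D3(BJ)/def2-SVP in the gas phase. The geometry level shows a -34.3 kcal/mol reaction energy in electronic energy between the minima at the two ends of the path at B3LYP-D3(BJ)/def2-SVP in the gas phase. The relaxed molecules give a -37.9 kcal/mol reaction energy in electronic energy between the separate, relaxed molecules of the two sides at ωB97M-V/def2-TZVP//B3LYP-D3(BJ)/def2-SVP in the gas phase. The blind forecast of -32.0 kcal/mol for the reaction energy in electronic energy between the separate, relaxed molecules of the two sides at ωB97M-V/def2-TZVP//B3LYP-D3(BJ)/def2-SVP in the gas phase came out 5.9 kcal/mol too high.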